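Which groups sit on the reacting atoms, and which sit next to them? The reaction as drawn is `O=[C:7]=[CH:8]C(F)(F)F.C[C:1]1=[CH:3]C1>>C[C@:1]12C[C@H:3]1[C@@H:8](C(F)(F)F)[C:7]2=O`. The step drawn here, read from left to right, is a [2+2] cycloaddition of a ketene with an alkene to a cyclobutanone.

What does the ketene carry? C7 has a double bond to oxygen and a double bond to C8, and nothing else. C8 bears one hydrogen and the trifluoromethyl group, so the three fluorines stand one carbon away from C8.

What does the alkene carry? It is a cyclopropene, a three-membered ring with its double bond between C1 and C3. A methylene carbon closes the ring and is bonded to both of these atoms. C1 bears a methyl group and C3 bears a hydrogen.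

Which atoms of the two molecules are joined? C8, the carbon with the trifluoromethyl group, is joined to C3, the alkene carbon with the hydrogen: C8-C3 forms. C7, the carbon with the oxygen, is joined to C1, the alkene carbon with the methyl group: C7-C1 forms. Two bonds form and none breaks. C8-C7 drops to a single bond, and C1-C3 drops to a single bond.

What is new in the product? A four-membered ring of C1, C3, C8 and C7 has closed, and it shares C1-C3 with the three-membered ring. C7 is now a ring ketone carbon. C1 bears its methyl group and no hydrogen, C3 keeps its hydrogen, and C8 keeps both its hydrogen and the trifluoromethyl group. The product is drawn with a defined configuration at C1, C3 and C8.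

Counted from the separated molecules: electronic energies, gas phase, geometries from B3LYP-D3(BJ)/def2-SVP throughout. From B3LYP-D3(BJ)/def2-SVP to B3LYP-D3(BJ)/def2-TZVP this step's barrier goes from 14.9 kcal/mol to 17.9 kcal/mol: by +3.0 kcal/mol. For that change the class's median is +2.9 kcal/mol over 86 steps computed alike; eight of ten lie between +2.0 kcal/mol and +4.0 kcal/mol; this step lies inside that span. What to allow for on a next step of this class computed alike: 1.1 kcal/mol around the barrier at B3LYP-D3(BJ)/def2-SVP with the class's median added, as in eight of ten or more of these steps. Tried on this step: 17.8 kcal/mol expected, 17.9 kcal/mol found at B3LYP-D3(BJ)/def2-TZVP: off by 0.1 kcal/mol, inside the allowance.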